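`CC[C:9](=[O:1])/[C:4](c1ccco1)=[C:3](/C)[O:6][C:5](C)=O`

Look at the drawing and tell me what sits where. C9 carries an ethyl group and a double bond to O1. C3 carries a methyl group and the oxygen O6, and O6 holds the acetyl carbon C5. C4 stands between C9 and C3, and it bears a furan ring. Here is the reaction as drawn: `CC[C:9](=[O:1])/[C:4](c1ccco1)=[C:3](/C)[O:6][C:5](C)=O>>CC/[C:9]([O:1][C:5](C)=O)=[C:4](\c1ccco1)[C:3](C)=[O:6]`.

The step drawn here, read from left to right, is a 1,5-shift of an acyl group between the two oxygens of an enol ester of a 1,3-dicarbonyl compound.

What has to change? O1-C5 forms and O6-C5 breaks. C4-C3 drops to a single bond and C9-C4 rises to a double bond. O1-C9 drops to a single bond and C3-O6 rises to a double bond.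

What would you expect from the structures alone? The forecaster pictured O1 attacking C5 while the O6-C5 bond lengthened. The forecaster reasoned that C5 would pass through a roughly tetrahedral and partly zwitterionic arrangement with nothing around it to stabilise the charge. It reasoned that this passage would set the height of the barrier. And the energy of the whole step? The forecaster reasoned that the two sides differed only in which carbon held the ester oxygen. It expected the ethyl group on the ester's double bond and the methyl ketone beside the furyl-bearing alkene to tip the balance slightly toward the product.

So how high is the climb in the calculation? What follows is electronic energy at ωB97M-V/def2-TZVP on geometries from B3LYP-D3(BJ)/def2-SVP in the gas phase wherever nothing else is named, with each barrier counted from the reactant at its lowest located minimum.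

Start from the bare electronic energy, where the calculation gives a 13.0 kcal/mol barrier in electronic energy above the reactant at its lowest located minimum at ωB97M-V/def2-TZVP//B3LYP-D3(BJ)/def2-SVP in the gas phase. On the height of this climb, the blind forecast of 30.0 kcal/mol for the barrier in electronic energy above the reactant at its lowest located minimum at ωB97M-V/def2-TZVP//B3LYP-D3(BJ)/def2-SVP in the gas phase lies 17.0 kcal/mol over the calculated value.

Next, bring in the zero-point energy, and you have a 12.7 kcal/mol barrier in electronic energy with zero-point energy above the reactant at its lowest located minimum at ωB97M-V/def2-TZVP//B3LYP-D3(BJ)/def2-SVP in the gas phase.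

What is the enthalpy of activation? It is the heat content of the saddle point minus that of the reactant, with vibrational and thermal energy included. For this step you get a 12.2 kcal/mol barrier in enthalpy above the reactant at its lowest located minimum at ωB97M-V/def2-TZVP//B3LYP-D3(BJ)/def2-SVP in the gas phase.

Now the free energy, where the saddle point stands at a 13.7 kcal/mol barrier in free energy (harmonic, 1 atm) above the reactant at its lowest located minimum at ωB97M-V/def2-TZVP//B3LYP-D3(BJ)/def2-SVP in the gas phase. Going from electronic energy to free energy (harmonic, 1 atm) at B3LYP-D3(BJ)/def2-SVP in the gas phase moves the barrier, counted from the reactant at its lowest located minimum, by 0.7 kcal/mol, which counts as about the same.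

And the low modes? Their treatment after Grimme brings a 13.3 kcal/mol barrier in free energy (low modes after Grimme, 1 atm) above the reactant at its lowest located minimum at ωB97M-V/def2-TZVP//B3LYP-D3(BJ)/def2-SVP in the gas phase.

What about the standard state? The harmonic treatment then has a 13.7 kcal/mol barrier in free energy (harmonic, 1 M) above the reactant at its lowest located minimum at ωB97M-V/def2-TZVP//B3LYP-D3(BJ)/def2-SVP in the gas phase. With the Grimme treatment you read a 13.3 kcal/mol barrier in free energy (low modes after Grimme, 1 M) above the reactant at its lowest located minimum at ωB97M-V/def2-TZVP//B3LYP-D3(BJ)/def2-SVP in the gas phase.

Where does the step lead? The path ends with a reaction energy in electronic energy between the minima at the two ends of the path at ωB97M-V/def2-TZVP//B3LYP-D3(BJ)/def2-SVP in the gas phase that comes to -0.9 kcal/mol. It also carries a reaction energy in electronic energy between the minima at the two ends of the path at B3LYP-D3(BJ)/def2-SVP in the gas phase that comes to -0.7 kcal/mol. Your last value is a reaction energy in electronic energy between the separate, relaxed molecules of the two sides at ωB97M-V/def2-TZVP//B3LYP-D3(BJ)/def2-SVP in the gas phase that comes to -0.2 kcal/mol. The blind forecast of -1.0 kcal/mol for the reaction energy in electronic energy between the separate, relaxed molecules of the two sides at ωB97M-V/def2-TZVP//B3LYP-D3(BJ)/def2-SVP in the gas phase lies 0.8 kcal/mol under the calculated value and counts as a hit.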